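`N[C:7](N)=[NH:1].C[CH:8](O)[OH:3]`

Four bonds change hands in this step: C7-H8 forms and N1-H3 forms, while H8-C8 breaks and H3-O3 breaks. The whole reaction reads `N[C:7](N)=[NH:1].C[CH:8](O)[OH:3]>>C[C:8](O)=[O:3].N[CH:7](N)[NH2:1]`. In `C[CH:8](O)[OH:3]` the carbon C8 carries a methyl group, a hydroxyl group, the hydrogen H8 and the oxygen O3, which in turn holds H3. In `N[C:7](N)=[NH:1]` the carbon C7 bears two amino groups and is doubly bonded to N1. Both hydrogens leave the diol and both arrive on the other molecule, H8 at carbon and H3 at nitrogen. As drawn, C8-O3 rises to a double bond, giving `C[C:8](=[O:3])O`, and C7-N1 drops to a single bond, giving `N[CH:7](N)[NH2:1]`. At the saddle point the reacting atoms C7, H8, C8, O3, H3 and N1 form a ring of six atoms. The saddle point and the minima on both sides were optimised at B3LYP-D3(BJ)/def2-SVP in the gas phase; the remaining levels are single points on those geometries.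

How high is the barrier at the level of the optimisation, and what do the other levels make of it? What does the reaction energy come to at each level? By how much does the barrier move when the level is changed? A convention is needed for the energies: barriers are counted from the separated molecules; unless something else is named they are given in electronic energy, in the gas phase, at B3LYP-D3(BJ)/def2-SVP.

For the barrier, the calculation shows that with the saddle point and the minima on both sides kept as optimised at B3LYP-D3(BJ)/def2-SVP, the barrier in electronic energy above the separated molecules in the gas phase comes to 24.2 kcal/mol at B3LYP/def2-SVP, 31.6 kcal/mol at M06-2X/def2-TZVP, 29.9 kcal/mol at ωB97M-V/def2-TZVP and 18.7 kcal/mol at B3LYP-D3(BJ)/def2-SVP. On the part of the dispersion term, at B3LYP-D3(BJ)/def2-SVP, in electronic energy, the D3(BJ) dispersion term lowers the barrier, counted from the separated molecules, by 5.6 kcal/mol.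

The reaction energies are taken in the same order of levels. The calculation gives a reaction energy of -7.6 kcal/mol in electronic energy between the separate, relaxed molecules of the two sides at B3LYP/def2-SVP//B3LYP-D3(BJ)/def2-SVP in the gas phase. Next it gives a reaction energy of -7.7 kcal/mol in electronic energy between the separate, relaxed molecules of the two sides at B3LYP-D3(BJ)/def2-SVP in the gas phase. The next functional yields a reaction energy of -5.9 kcal/mol in electronic energy between the separate, relaxed molecules of the two sides at M06-2X/def2-TZVP//B3LYP-D3(BJ)/def2-SVP in the gas phase. The remaining one yields a reaction energy of -7.5 kcal/mol in electronic energy between the separate, relaxed molecules of the two sides at ωB97M-V/def2-TZVP//B3LYP-D3(BJ)/def2-SVP in the gas phase.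

There remain the shifts of the barrier against the level of the geometry. According to the calculation, going from B3LYP-D3(BJ)/def2-SVP to M06-2X/def2-TZVP//B3LYP-D3(BJ)/def2-SVP, in electronic energy in the gas phase, raises the barrier, counted from the separated molecules, by 12.9 kcal/mol. Likewise, going from B3LYP-D3(BJ)/def2-SVP to ωB97M-V/def2-TZVP//B3LYP-D3(BJ)/def2-SVP, in electronic energy in the gas phase, raises the barrier, counted from the separated molecules, by 11.3 kcal/mol.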